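`CC[C:8](C(=O)OC)=[N+:3]=[N-:7].FC(F)(F)[C:1]#[CH:9]`

Let us draw the ring in which everything happens: C8, N3, N7, C9, C1, five reacting atoms, closed by two new bonds. The one partner is `CC[C:8](C(=O)OC)=[N+:3]=[N-:7]`. In it C8 carries an ethyl group and a methyl ester group, and it is joined to N3, which bears the formal positive charge; N7 is the terminal nitrogen with the formal negative charge. The other partner is `FC(F)(F)[C:1]#[CH:9]`, where C1 carries the trifluoromethyl group and C9 carries the hydrogen. The product is `CC[C@:8]1(C(=O)OC)[N:3]=[N:7][CH:9]=[C:1]1C(F)(F)F`.

We read the changes off the drawings. C8-C1 forms. N7-C9 forms. The double bond C8-N3 drops to a single bond. The triple bond C1-C9 is drawn as a double bond in the product. C8 ends up with four different neighbours, and the ethyl and ester groups stay on it.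

What is open for us? How high is the climb? Where on the path does the transition state lie? How far has each of the two new bonds come at the points we look at? Does the path have one stage or several?

Two conventions go on the board, and then we walk. For every energy that comes, the level is B3LYP-D3(BJ)/def2-SVP in the gas phase and the energies are given in electronic energy, unless something else is named; a barrier is counted from the complex of the two partners. For every word on the state of a bond, the bond orders are of Wiberg's kind, in the IAO basis.

We start on the reactant side and look at the two gaps that have to close, the one from C8 to C1 and the one from N7 to C9. In the calculation, at 25% of the stretch of the path in which the bonds change the electronic energy at B3LYP-D3(BJ)/def2-SVP in the gas phase is 14.1 kcal/mol above the complex of the two partners, with C8-C1 at 2.42 Å (bond order 0.16), N7-C9 at 2.35 Å (0.17).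

Where is the top from here? On this path, the transition state comes at 37% of the stretch of the path in which the bonds change. By the same measure, judged by how far the bond changes have come, the transition state is early. And the two gaps at that place? The bond orders say that at the transition state, C8-C1 and N7-C9 are about equally far along.

Now the height. The path's own top gives a barrier in electronic energy above the complex of the two partners at B3LYP-D3(BJ)/def2-SVP in the gas phase that comes to 15.7 kcal/mol. A single-point energy on the same geometries gives a barrier in electronic energy above the complex of the two partners at ωB97M-V/def2-TZVP//B3LYP-D3(BJ)/def2-SVP in the gas phase that comes to 17.8 kcal/mol.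

As for the number of stages, the path runs in one stage.

What remains is the product end. There we look again at the same two distances, now as ring bonds, and at where the energy stands against the complex. Computed there, at 98% of the stretch of the path in which the bonds change the electronic energy at B3LYP-D3(BJ)/def2-SVP in the gas phase is 31.6 kcal/mol below the complex of the two partners, with C8-C1 at 1.63 Å (bond order 0.93), N7-C9 at 1.52 Å (1.03).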